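Groups at the reacting atoms, straight off the drawing: `FC(F)(F)[C:5]#[N+:9][O-:3].C/[CH:2]=[N:4]/c1ccc(Cl)cc1>>C[C@@H:2]1[O:3][N:9]=[C:5](C(F)(F)F)[N:4]1c1ccc(Cl)cc1`. On the left, `[O-:3][N+:9]#[C:5]C(F)(F)F` has a trifluoromethyl group on C5, and `C/[CH:2]=[N:4]/c1ccc(Cl)cc1` has a methyl group on C2 and a para-chlorophenyl ring on N4. The step drawn here, read from left to right, is a 1,3-dipolar cycloaddition of a nitrile oxide to an imine.

The nitrile oxide, `FC(F)(F)[C:5]#[N+:9][O-:3]`, is drawn with a triple bond C5-N9, a formal positive charge on N9 and a formal negative charge on O3. The imine, `C/[CH:2]=[N:4]/c1ccc(Cl)cc1`, is drawn with a double bond N4-C2, and its methyl group and aryl ring stand trans across that bond. C2 also carries one hydrogen. The right side is one molecule, `C[C@@H:2]1[O:3][N:9]=[C:5](C(F)(F)F)[N:4]1c1ccc(Cl)cc1`, with a ring of five atoms: C2, O3, N9, C5 and N4. Every atom of the two molecules is in the product, and no by-product is drawn.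

Two bonds form. C5-N4 is a new bond from the nitrile oxide carbon to the imine nitrogen, and O3-C2 is a new bond from the nitrile oxide oxygen to the imine carbon. N4-C2 drops to a single bond. C5-N9 is drawn double on the right, one order down from the triple bond on the left. The product as drawn has no formal charges. On the right, O3 has two single bonds where the left has one, and N4 has three single bonds. C2 is a stereocentre on the right, and the drawing gives one configuration of it.

Everything here is at B3LYP-D3(BJ)/def2-SVP in the gas phase, the geometries and harmonic frequencies too; in this class two molecules become one; each reaction energy is the difference between the separate, relaxed molecules of the two sides: what the product side has, less what the reactant side has; free energies are for ideal gases at 298.15 K, each species at 1 atm. This step's reaction energy: -42.7 kcal/mol in electronic energy, -23.9 kcal/mol in free energy; the correction is +18.8 kcal/mol. +16.1 kcal/mol is the entropy term by itself: two freely moving molecules have become one, which trades translation and rotation for vibration; zero-point energy and thermal enthalpy make up the other +2.7 kcal/mol of the correction. Whatever the class, over 22,021 computed steps in which two molecules become one, the largest with 28 non-hydrogen atoms, +18.1 kcal/mol is the median correction, and from +16.1 kcal/mol to +19.7 kcal/mol lie four in five; a step of an unknown class can go by this: add 18.1 kcal/mol to its electronic reaction energy, give or take 2.0 kcal/mol. The margin is too narrow for some kinds of joining, though, whose correction is only about 15 kcal/mol. The 74 steps counted for this class have their median correction at +17.5 kcal/mol, and four in five of the corrections lie between +16.3 kcal/mol and +18.8 kcal/mol; this step's own correction lies at the upper end of that range. To estimate the reaction energy in free energy of a further step of this class, add 17.5 kcal/mol to its electronic reaction energy and allow 1.3 kcal/mol (how far that range reaches from its median); it is the correction's spread that the margin measures: how accurate the reaction energy is at this level is another matter. The coarser rule, worked on this step, gives -24.6 kcal/mol where the calculation has -23.9 kcal/mol: 0.7 kcal/mol apart, inside the coarser rule's margin of 2.0 kcal/mol. The class's rule, worked likewise: -42.7 kcal/mol plus 17.5 kcal/mol gives -25.2 kcal/mol, 1.3 kcal/mol from the computed -23.9 kcal/mol, inside the class's margin of 1.3 kcal/mol; on this step the rule by the count of molecules is the closer of the two.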